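`CC(=O)[C:4]#[N+:2][O-:5].CC(=O)O[CH:9]=[CH2:1]`

Notes to self, bonds to begin with. C4-C9 forms and O5-C1 forms; these are the two new bonds. C4-N2, drawn triple in the starting material, ends as a double bond. C9-C1, drawn double, drops to a single bond. The whole step is `CC(=O)[C:4]#[N+:2][O-:5].CC(=O)O[CH:9]=[CH2:1]>>CC(=O)O[C@H:9]1[C:4](C(C)=O)=[N:2][O:5][CH2:1]1`.

Who carries what: in `CC(=O)[C:4]#[N+:2][O-:5]` the acetyl group is on C4, and the formal charges are plus on N2 and minus on O5. In `CC(=O)O[CH:9]=[CH2:1]` the acetoxy group is on C9, and C1 is the methylene end. So in `CC(=O)O[C@H:9]1[C:4](C(C)=O)=[N:2][O:5][CH2:1]1` the acetoxy carbon C9 stands next to the acetyl-bearing C4, and O5 is joined to the methylene C1. At the saddle point the reacting atoms form a ring of five atoms.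

Bookkeeping on method: the saddle point and the minima on both sides were optimised at B3LYP-D3(BJ)/def2-SVP in the gas phase, and each other level is a single point on those structures.

Open questions for these notes. How does the barrier of this step differ once the level is changed? Which way does each shift go, and by how much?

Convention for what comes next: unless something else is named, an energy here is an electronic energy at B3LYP-D3(BJ)/def2-SVP in the gas phase, and a barrier is counted from the separated molecules.

Shifts, starting with the same level minus its dispersion term: set against B3LYP-D3(BJ)/def2-SVP, B3LYP/def2-SVP//B3LYP-D3(BJ)/def2-SVP raises the barrier, counted from the separated molecules, by 7.2 kcal/mol, both in electronic energy in the gas phase. Next in the series, set against B3LYP-D3(BJ)/def2-SVP, PBE0-D3(BJ)/def2-SVP//B3LYP-D3(BJ)/def2-SVP moves the barrier, counted from the separated molecules, by 0.3 kcal/mol, which counts as about the same, both in electronic energy in the gas phase. With the same basis set again, set against B3LYP-D3(BJ)/def2-SVP, ωB97X-D/def2-SVP//B3LYP-D3(BJ)/def2-SVP raises the barrier, counted from the separated molecules, by 3.9 kcal/mol, both in electronic energy in the gas phase. Going on to the other basis set, set against B3LYP-D3(BJ)/def2-SVP, ωB97X-D/6-311+G(d,p)//B3LYP-D3(BJ)/def2-SVP raises the barrier, counted from the separated molecules, by 5.0 kcal/mol, both in electronic energy in the gas phase. To close the series, set against B3LYP-D3(BJ)/def2-SVP, M06-2X/def2-TZVP//B3LYP-D3(BJ)/def2-SVP raises the barrier, counted from the separated molecules, by 8.3 kcal/mol, both in electronic energy in the gas phase.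

Now the barriers themselves, same order. The geometry's own level yields a barrier in electronic energy above the separated molecules at B3LYP-D3(BJ)/def2-SVP in the gas phase that comes to 10.1 kcal/mol. The calculation then has a barrier in electronic energy above the separated molecules at B3LYP/def2-SVP//B3LYP-D3(BJ)/def2-SVP in the gas phase that comes to 17.3 kcal/mol. Next comes a barrier in electronic energy above the separated molecules at PBE0-D3(BJ)/def2-SVP//B3LYP-D3(BJ)/def2-SVP in the gas phase that comes to 10.4 kcal/mol. After that stands a barrier in electronic energy above the separated molecules at ωB97X-D/def2-SVP//B3LYP-D3(BJ)/def2-SVP in the gas phase that comes to 14.0 kcal/mol. Then there is a barrier in electronic energy above the separated molecules at ωB97X-D/6-311+G(d,p)//B3LYP-D3(BJ)/def2-SVP in the gas phase that comes to 15.0 kcal/mol. The series ends with a barrier in electronic energy above the separated molecules at M06-2X/def2-TZVP//B3LYP-D3(BJ)/def2-SVP in the gas phase that comes to 18.4 kcal/mol.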